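The starting molecule is a five-membered ring acetal: two ring oxygens flank a carbon that carries a methyl group, and two methylene groups close the ring.

`CC1OC[CH2:3][O:6]1>>C[C@@H]1OC[C-:3]=[O+:6]1.[H][H]`

One methylene carbon gives up both of its hydrogens, which leave as dihydrogen: C3-H3a breaks, C3-H3b breaks, and H3a-H3b forms. The ring product is drawn with a formal negative charge on that carbon and a formal positive charge on the neighbouring oxygen. For the far end, at the product end of the path the product molecules lie side by side in one complex.

The Wiberg bond orders (IAO basis, at B3LYP-D3(BJ)/def2-SVP) of the bonds that change, each at the reactant end of the path, at the transition state and at the product end: H3a-H3b 0.00, 0.38, 0.98; C3-H3a 0.94, 0.57, 0.02; C3-H3b 0.94, 0.48, 0.01; O6-C3 0.96, 1.25, 1.54.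

Over the bonds that form or break (H3a-H3b, C3-H3a and C3-H3b), and not over those that only change their order, the synchronicity at the transition state comes to 0.92; at 1 all of them would have gone through the same share of their change in bond order.

In e, and once more in the order reactant end of the path, transition state, product end, the named atoms bear these IAO charges, at B3LYP-D3(BJ)/def2-SVP: O6 -0.41, -0.30, -0.23; C3 -0.05, -0.03, -0.01; H3a 0.13, 0.15, 0.02; H3b 0.12, -0.07, -0.03.

H3b is one of the two hydrogens on the methylene carbon C3, and it ends up in the dihydrogen molecule; the largest shift toward negative charge among the named atoms on the way to the transition state is H3b's: 0.19 e. O6 is the ring oxygen bonded directly to C3, with the methyl-bearing acetal carbon as its other neighbour, and it is the atom drawn with the formal positive charge in the ring product; on the way to the transition state O6 has become more positive by 0.11 e: the largest such shift among the named atoms.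

Reactant end of the path, transition state, product end: in that order, the sum of the Wiberg orders of the changing bonds that end at one atom: H3b (H3a-H3b and C3-H3b): 0.94, 0.86, 0.99, the transition state's neither the lowest nor the highest of the three by as much as 0.10.

For the removal of both hydrogens from the one ring carbon C3, the calculation gives a barrier in electronic energy above the minimum at the reactant end of the path at ωB97M-V/def2-TZVP//B3LYP-D3(BJ)/def2-SVP in the gas phase that comes to 87.3 kcal/mol.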